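`C/C(Cl)=[C:9](/[NH+:5]1CCCC1)[O-:6].[OH2:1]`

The bonds H5-O1 and O6-H1 have to be made, the bonds H5-N5 and O1-H1 have to be broken, and our board carries the whole reaction: `C/C(Cl)=[C:9](/[NH+:5]1CCCC1)[O-:6].[OH2:1]>>C/C(Cl)=[C:9](/[N:5]1CCCC1)[OH:6].[OH2:1]`. The step drawn here, read from left to right, is a proton transfer step of an addition of a nitrogen nucleophile to a heterocumulene (the proton moves in the zwitterion over one relay molecule).

Let us read the left side slowly. N5 sits in a saturated ring, carries H5 and bears a formal plus charge. O6 sits on C9 and bears a formal minus charge. C9 is double-bonded to the carbon that holds the chlorine and the methyl group. The second partner is one water molecule: its O1 holds H1 and one further hydrogen, which stays on O1 on both sides of the arrow.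

Now the right side. N5 has given up H5 and its charge, O6 holds the former H1 and has lost its charge, and O1 holds the former H5. We count two bonds that form and two that break. H5 travels from N5 to O1, and H1 travels from O1 to O6. So the water that comes in goes out as water, with H5 in place of H1, and both molecules are free of formal charges on the right.

We need two conventions on the board. Bond orders are Wiberg bond orders in the IAO basis. Our energies carry one convention as well: the setting, unless another is named: electronic energy, B3LYP-D3(BJ)/ma-def2-SVP (with p functions on hydrogen), a conductor-like polarizable continuum model of water, with a barrier measured from the complex of the two partners; the geometries were optimised in that medium too. The path has a single stage.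

We now walk the path from the left side of the board toward the right. Where does the transition state lie? 51% of the stretch of the path in which the bonds change lies before the transition state. We look at H5 between N5 and O1, and at H1 between O1 and O6: the point at 51% of the stretch of the path in which the bonds change has an electronic energy at B3LYP-D3(BJ)/ma-def2-SVP (with p functions on hydrogen) in a conductor-like polarizable continuum model of water of 8.2 kcal/mol above the complex of the two partners, with 1.39 Å for H5-O1 (bond order 0.31), 1.09 Å for O6-H1 (0.55), 1.16 Å for H5-N5 (0.57), 1.37 Å for O1-H1 (0.33).

How high is the barrier for this relay? The calculation gives a barrier that comes to 8.2 kcal/mol in electronic energy above the complex of the two partners at B3LYP-D3(BJ)/ma-def2-SVP (with p functions on hydrogen) in a conductor-like polarizable continuum model of water. Beside it stands a barrier that comes to 9.0 kcal/mol in electronic energy above the complex of the two partners at ωB97M-V/def2-TZVP//B3LYP-D3(BJ)/ma-def2-SVP (with p functions on hydrogen) in a conductor-like polarizable continuum model of water.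

How far have the bond changes come at the transition state? Judged by how far the bond changes have come at the transition state, 49% on average (under 40% early, over 60% late), the transition state is central; the per cent of the stretch says where it lies on the way, which is another measure. Which is further along there, O6-H1 or H5-N5? O6-H1 is further along than H5-N5 at the transition state. And how do O1-H1 and H5-O1 stand to each other? O1-H1 is further along than H5-O1 at the transition state. What about O6-H1 set against H5-O1? At the transition state, H5-O1 is less advanced than O6-H1. And O1-H1 set against H5-N5? O1-H1 is further along than H5-N5 at the transition state.

We keep our eyes on H5-O1, O6-H1, H5-N5 and O1-H1: the point at 95% of the stretch of the path in which the bonds change has an electronic energy at B3LYP-D3(BJ)/ma-def2-SVP (with p functions on hydrogen) in a conductor-like polarizable continuum model of water of 0.0 kcal/mol above the complex of the two partners, with 1.00 Å for H5-O1 (bond order 0.72), 0.99 Å for O6-H1 (0.71), 1.71 Å for H5-N5 (0.15), 1.64 Å for O1-H1 (0.15). For the step as a whole, the calculation finds a -0.9 kcal/mol reaction energy in electronic energy between the minima at the two ends of the path at B3LYP-D3(BJ)/ma-def2-SVP (with p functions on hydrogen) in a conductor-like polarizable continuum model of water.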